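On the board we have `CC[N+:8](=[CH2:2])[O-:3].FC(F)(F)[CH:1]=[CH2:4]>>CC[N:8]1[CH2:2][CH2:4][C@@H:1](C(F)(F)F)[O:3]1`. An ethyl group sits on N8, and N8 carries the formal positive charge. O3 is bonded to N8 and carries the formal negative charge. C2, double-bonded to N8, is a bare methylene end. On the alkene the trifluoromethyl group sits on C1, and C4 is a bare methylene end as well. Two bonds form, C2-C4 and O3-C1, and the product is a five-membered ring of N8, C2, C4, C1 and O3. C2-N8 drops to a single bond, and so does C4-C1. The step drawn here, read from left to right, is a 1,3-dipolar cycloaddition of a nitrone to an alkene. The transition state we are looking at is endo.

What would one say from these structures alone? The forecaster reasoned that the unsubstituted C2 should make the nitrone about as reactive as a nitrone gets. It thought the trifluoromethyl group would pull electron density out of the double bond and lower the alkene's empty orbital. The forecaster expected the filled orbital of the nitrone to work with that empty orbital. It judged that the barrier should stay close to that of an ordinary unactivated nitrone, slightly lowered by the electron-poor alkene. The forecaster expected the ring closure to release a great deal of energy, since two pi bonds would be traded for two sigma bonds. It thought the weak oxygen-nitrogen bond and the lost delocalization of the nitrone would give part of that back.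

Before any number we fix our terms: unless the sentence names something else, read every energy as electronic energy at ωB97M-V/def2-TZVP on geometries from B3LYP-D3(BJ)/def2-SVP in the gas phase and every barrier as measured from the separated molecules. How high is the climb? The calculation finds a barrier that comes to 11.0 kcal/mol in electronic energy above the separated molecules at ωB97M-V/def2-TZVP//B3LYP-D3(BJ)/def2-SVP in the gas phase. On the height of that climb, the blind forecast of 13.5 kcal/mol for the barrier in electronic energy above the separated molecules at ωB97M-V/def2-TZVP//B3LYP-D3(BJ)/def2-SVP in the gas phase lies 2.5 kcal/mol over the calculated value.

Where do we start counting? The complex of the two partners offers a second zero. That zero gives a barrier that comes to 13.4 kcal/mol in electronic energy above the complex of the two partners at ωB97M-V/def2-TZVP//B3LYP-D3(BJ)/def2-SVP in the gas phase. The level of the geometries has its own gap between the two zeros. Counted from the complex of the two partners the barrier in electronic energy at B3LYP-D3(BJ)/def2-SVP in the gas phase is 4.9 kcal/mol higher than counted from the separated molecules. Keep basis-set superposition in mind: with a double-zeta basis, partners that sit close use each other's basis functions, so the complex and the saddle point both come out a few kcal/mol too low relative to the separated molecules.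

Now we hold the structures still and change only the method. Level after level on the same structures (the saddle point and the minima on both sides, from B3LYP-D3(BJ)/def2-SVP), the barrier in electronic energy above the separated molecules in the gas phase reads 4.8 kcal/mol at B3LYP-D3(BJ)/def2-SVP, 4.2 kcal/mol at B3LYP-D3(BJ)/6-31G(d), 11.5 kcal/mol at M06-2X/def2-TZVP, 12.8 kcal/mol at ωB97X-D/def2-TZVP and 11.0 kcal/mol at ωB97M-V/def2-TZVP. Next we set each one against the level that made the geometries. Taking them in turn, with B3LYP-D3(BJ)/def2-SVP as the reference, B3LYP-D3(BJ)/6-31G(d)//B3LYP-D3(BJ)/def2-SVP moves the barrier, counted from the separated molecules, by no more than 0.6 kcal/mol, in electronic energy in the gas phase: the two values count as about the same. Then, with B3LYP-D3(BJ)/def2-SVP as the reference, M06-2X/def2-TZVP//B3LYP-D3(BJ)/def2-SVP gives a barrier, counted from the separated molecules, that is 6.7 kcal/mol higher, in electronic energy in the gas phase. Last of the three, with B3LYP-D3(BJ)/def2-SVP as the reference, ωB97X-D/def2-TZVP//B3LYP-D3(BJ)/def2-SVP gives a barrier, counted from the separated molecules, that is 8.0 kcal/mol higher, in electronic energy in the gas phase.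

One more variation remains. Going from the gas phase to a conductor-like polarizable continuum model of toluene at B3LYP-D3(BJ)/def2-SVP, in electronic energy, raises the barrier, counted from the separated molecules, by 1.2 kcal/mol, while going from the gas phase to the SMD (solvation model based on density) continuum model of toluene at B3LYP-D3(BJ)/def2-SVP, in electronic energy, moves the barrier, counted from the separated molecules, by 0.5 kcal/mol: the two values count as about the same. For the second solvent, going from the gas phase to a conductor-like polarizable continuum model of acetonitrile at B3LYP-D3(BJ)/def2-SVP, in electronic energy, raises the barrier, counted from the separated molecules, by 2.1 kcal/mol, while going from the gas phase to the SMD (solvation model based on density) continuum model of acetonitrile at B3LYP-D3(BJ)/def2-SVP, in electronic energy, moves the barrier, counted from the separated molecules, by 0.8 kcal/mol: the two values count as about the same.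

Where does the step lead? We find a reaction energy that comes to -36.3 kcal/mol in electronic energy between the separate, relaxed molecules of the two sides at ωB97M-V/def2-TZVP//B3LYP-D3(BJ)/def2-SVP in the gas phase. The blind forecast of -36.0 kcal/mol for the reaction energy in electronic energy between the separate, relaxed molecules of the two sides at ωB97M-V/def2-TZVP//B3LYP-D3(BJ)/def2-SVP in the gas phase lies 0.3 kcal/mol over the calculated value and counts as a hit. The path has a reaction energy that comes to -33.2 kcal/mol in electronic energy between the minima at the two ends of the path at ωB97M-V/def2-TZVP//B3LYP-D3(BJ)/def2-SVP in the gas phase. The geometry level returns a reaction energy that comes to -28.1 kcal/mol in electronic energy between the minima at the two ends of the path at B3LYP-D3(BJ)/def2-SVP in the gas phase.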